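Start with the groups on the reacting atoms, and take the reaction as drawn: `COC(=O)[N-:1][N+:4](C)=[CH2:5].CO[CH:2]=[CH2:8]>>COC(=O)[N:1]1[N:4](C)[CH2:5][C@H:2](OC)[CH2:8]1`. As drawn, from left to right, this step is a 1,3-dipolar cycloaddition of an azomethine imine to an alkene. In the azomethine imine `[CH2:5]=[N+:4](C)[N-:1]C(=O)OC`, what sits on N1? You find a methoxycarbonyl group and a formal negative charge. Its neighbour N4 carries a methyl group and the formal positive charge, and it is double-bonded to C5, a methylene end. And the alkene `[CH2:8]=[CH:2]OC`? C2 bears a methoxy group and one hydrogen, while C8 is a second methylene end. Which bonds change between these atoms? Two bonds form: C5-C2 and N1-C8. C5-N4 drops to a single bond, and C2-C8 drops to a single bond. Now look at the product `COC(=O)[N:1]1[CH2:8][C@@H:2](OC)[CH2:5][N:4]1C`: N1, N4, C5, C2 and C8 make a ring of five atoms, and it carries no formal charges. What do you find at C2 in that ring? It bears the methoxy group and is drawn as a stereocentre. Nothing was optimised in a solvent model: the gas-phase geometries are kept, and the energy in such a model is computed on them as they are; barriers are heights above the separated molecules; every barrier here is an electronic energy at B3LYP-D3(BJ)/def2-SVP. In the gas phase this step's barrier is 7.0 kcal/mol; in a conductor-like polarizable continuum model of acetonitrile it is 11.0 kcal/mol: a change of +4.0 kcal/mol. Taking the 221 counted steps of the class together, eight of ten shifts lie from +1.4 kcal/mol to +5.1 kcal/mol, around a median of +3.0 kcal/mol; this step is one of the counted; it lies within that span. Where a further step of this class comes in, add 3.0 kcal/mol to its barrier in the gas phase to estimate the one in the conductor-like model of acetonitrile, in most cases within 2.1 kcal/mol, the farthest that the span runs from its median; the margin is on the shift alone, not on how true the continuum model is; the margin of this class is larger than half of its median shift (2.1 kcal/mol against 3.0 kcal/mol): in eight of ten counted steps the barrier shifts the same way, by +1.4 kcal/mol at one end and +5.1 kcal/mol at the other. Worked through for this step, 7.0 kcal/mol plus 3.0 kcal/mol equals 10.0 kcal/mol; in the conductor-like model of acetonitrile the calculation finds 11.0 kcal/mol, and that leaves 1.0 kcal/mol, inside the margin; the barrier in the gas phase, left as it is, lies 4.0 kcal/mol from the value computed in the conductor-like model of acetonitrile.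

How often such an estimate holds was counted on some computed cases of the class; for further cases it may hold less often.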